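The reactant side holds two molecules: acetic acid, a methyl group on a carboxyl carbon, and an allene with an amino group at one end.
`C[C:2](O)=[O:5].C=[C:7]=[CH:1][NH2:6]>>[H]/[N:6]=[CH:1]/[C:7](=C)[C:2](C)(O)[OH:5]`
As drawn, C2-C7 forms, O5-H6 forms and N6-H6 breaks, and the reacting atoms make a ring of six atoms at the transition state. In the calculation, where the path begins, the two partners lie side by side in one complex.
The Wiberg bond orders (IAO basis, at B3LYP-D3(BJ)/def2-SVP) of the bonds that change, each at the reactant end of the path, at the transition state and at the product end: C2-C7 0.00, 0.49, 0.94; O5-H6 0.04, 0.18, 0.76; N6-H6 0.86, 0.71, 0.11; C1-C7 1.86, 1.32, 1.07; N6-C1 1.08, 1.50, 1.89; C2-O5 1.73, 1.38, 1.00.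
C2-C7 joins the carboxyl carbon to the central carbon of the allene, and O5-H6 places the amino hydrogen on the carbonyl oxygen; among the bonds that form or break the one furthest along at the transition state is C2-C7, which forms, at 53% of its change in bond order; the one least far along is O5-H6, which forms, at 19%.
A synchronicity of 1 would mean that the bonds that form or break (C2-C7, O5-H6 and N6-H6) have all gone through the same share of their change in bond order at the transition state; it is 0.64, and the bonds that only change their order are not counted in it.
In e, and once more in the order reactant end of the path, transition state, product end, the named atoms bear these IAO charges, at B3LYP-D3(BJ)/def2-SVP: C7 -0.04, -0.12, -0.01; C1 -0.08, 0.08, 0.07; N6 -0.48, -0.38, -0.41; H6 0.28, 0.29, 0.33; O5 -0.49, -0.58, -0.56; C2 0.53, 0.48, 0.41.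
C1 is the allene carbon that carries the amino group, with N6 on one side and the central carbon C7 on the other; among the named atoms C1 has become more positive by 0.16 e on the way to the transition state, more than any other.
The Wiberg orders of an atom's own changing bonds, summed at the reactant end of the path, then at the transition state, then at the product end: C1 (C1-C7 and N6-C1): 2.94, 2.82, 2.96, with its lowest value at the transition state.
For the approach of the carboxyl carbon to the allene, the calculation gives a barrier in electronic energy above the separated molecules at ωB97M-V/def2-TZVP//B3LYP-D3(BJ)/def2-SVP in the gas phase that comes to 22.9 kcal/mol.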